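What do people mean by "the barrier" of this step, when I keep seeing several numbers for one saddle point?

Let us begin with the drawing and come to your numbers from there. Here is the step: `CS(=O)(=O)[C-:9]([N+:6](C)=[CH2:4])[C:5](CC#N)=[O:3]>>CS(=O)(=O)[C:9]1=[C:5](CC#N)[O:3][CH2:4][N:6]1C`. On the left, C9 bears the formal negative charge and carries a methanesulfonyl group. C9 is bonded to N6, which bears the formal positive charge and carries a methyl group, and N6 is double-bonded to the methylene end C4. C9 is also bonded to the carbonyl carbon C5, which holds O3 and a cyanomethyl group. C4 and O3 are the two ends of a chain of five atoms: C4, N6, C9, C5, O3. The product on the right holds a five-membered ring and carries no formal charges. C4-O3 is the new bond. N6-C4 drops to a single bond, C5-O3 drops to a single bond, and C9-C5 rises to a double bond.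

The step drawn here, read from left to right, is a ring closure of an acyl azomethine ylide to a 4-oxazoline.

Three questions are open now. How high is the saddle point between the two ends? Does that height move when we change the kind of energy we count in? And where does the product lie relative to the reactant?

Every quoted barrier needs its terms named. Here the level is ωB97M-V/def2-TZVP//B3LYP-D3(BJ)/def2-SVP in the gas phase, energies are told in electronic energy and a barrier is measured from the reactant at its lowest located minimum, save where something else is named. On those terms, the step has a 2.4 kcal/mol barrier at ωB97M-V/def2-TZVP//B3LYP-D3(BJ)/def2-SVP in the gas phase, in electronic energy, above the reactant at its lowest located minimum.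

Each number that comes now belongs to that same saddle point, and we walk through the kinds of energy one at a time. Zero-point energy is the vibrational energy that a molecule keeps even at absolute zero. Counted with that term, the step has a 2.6 kcal/mol barrier at ωB97M-V/def2-TZVP//B3LYP-D3(BJ)/def2-SVP in the gas phase, in electronic energy with zero-point energy, above the reactant at its lowest located minimum.

Enthalpy is the next kind along the way. Here the step shows a 2.1 kcal/mol barrier at ωB97M-V/def2-TZVP//B3LYP-D3(BJ)/def2-SVP in the gas phase, in enthalpy, above the reactant at its lowest located minimum.

Then comes free energy, which people often mean when they say "the barrier" without further comment. The harmonic treatment gives a 3.2 kcal/mol barrier at ωB97M-V/def2-TZVP//B3LYP-D3(BJ)/def2-SVP in the gas phase, in free energy (harmonic, 1 atm), above the reactant at its lowest located minimum. With the low modes handled after Grimme, the step has a 3.0 kcal/mol barrier at ωB97M-V/def2-TZVP//B3LYP-D3(BJ)/def2-SVP in the gas phase, in free energy (low modes after Grimme, 1 atm), above the reactant at its lowest located minimum.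

The standard state is the last choice to look at. The harmonic treatment now gives a 3.2 kcal/mol barrier at ωB97M-V/def2-TZVP//B3LYP-D3(BJ)/def2-SVP in the gas phase, in free energy (harmonic, 1 M), above the reactant at its lowest located minimum. The Grimme treatment gives a 3.0 kcal/mol barrier at ωB97M-V/def2-TZVP//B3LYP-D3(BJ)/def2-SVP in the gas phase, in free energy (low modes after Grimme, 1 M), above the reactant at its lowest located minimum.

That leaves your third question, the path from the open reactant to the ring. The step has a -7.3 kcal/mol reaction energy at B3LYP-D3(BJ)/def2-SVP in the gas phase, in electronic energy, between the minima at the two ends of the path. It also shows a -13.4 kcal/mol reaction energy at ωB97M-V/def2-TZVP//B3LYP-D3(BJ)/def2-SVP in the gas phase, in electronic energy, between the minima at the two ends of the path.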